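`C/[C:8]([CH3:2])=[CH:4]/[CH:5]=[N:9]/C(F)F>>C[C:8](=[CH2:2])/[CH:4]=[CH:5]\[NH:9]C(F)F`

`C/[C:8]([CH3:2])=[CH:4]/[CH:5]=[N:9]/C1CC1>>C[C:8](=[CH2:2])/[CH:4]=[CH:5]\[NH:9]C1CC1`

Read from left to right, both reactions drawn here are of one class: each is a [1,5] sigmatropic shift of hydrogen from a methyl group, cis to the imine carbon and facing the lone pair of nitrogen, to the nitrogen of a 1-azadiene, giving a dienamine.

Same in the difluoromethyl member and the cyclopropyl member: the chain C2, C8, C4, C5, N9. In each reactant, C8-C4 and C5-N9 are drawn double and C4-C5 single, H2 starts on C2, and C8 also carries a second, unlabelled methyl group to which no bond changes. H2-C2 breaks and H2-N9 forms. C2-C8 rises to a double bond, and so does C4-C5. C8-C4 drops to a single bond, and so does C5-N9. The one group changed sits directly on N9, an atom that gains a bond. In the difluoromethyl member, that group is a carbon carrying two fluorines and one hydrogen. In the cyclopropyl member, it is a three-membered carbon ring, attached through one ring carbon. Each product has a terminal methylene at C2 on C8, and N9 carries the former H2 and the group, with C8 and N9 drawn cis across C4-C5.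

A gap is called only where it is larger than 1.0 kcal/mol; all barriers here are electronic energies in the gas phase; either member's barrier starts from the reactant at its lowest located minimum; the energies at both levels rest on the geometries optimised at B3LYP-D3(BJ)/def2-SVP.

At B3LYP-D3(BJ)/def2-SVP, the difluoromethyl member has a barrier of 27.3 kcal/mol and the cyclopropyl member one of 28.6 kcal/mol: the difluoromethyl member has the lower one, by 1.3 kcal/mol.

The difluoromethyl member comes to a barrier of 31.1 kcal/mol at ωB97M-V/def2-TZVP, the cyclopropyl member to one of 32.4 kcal/mol; between the two lies a gap of 1.3 kcal/mol, the difluoromethyl member being the lower.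

With the change of level the difluoromethyl member's barrier moves by +3.8 kcal/mol and the cyclopropyl member's by +3.8 kcal/mol: taken as the cyclopropyl member's barrier less the difluoromethyl member's, the gap is +1.3 kcal/mol before the change and after, no move to the tenth.

Over 59 counted pairs, made of 47 reactions of this class, barriers move by 3.9 kcal/mol in the median, gaps by 0.3 kcal/mol, each taken without its sign; in eight of ten pairs the gap moves by 0.8 kcal/mol at most; of the 44 pairs whose gap is called at B3LYP-D3(BJ)/def2-SVP, the order is kept at ωB97M-V/def2-TZVP by 39, turned round by none and too close to call for 5; the count holds this pair too.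

Where a further pair of the class comes in, what the gap is at B3LYP-D3(BJ)/def2-SVP serves as the estimate at ωB97M-V/def2-TZVP, and 0.8 kcal/mol is what eight of ten keep within; a single barrier is another matter: its median move, 3.9 kcal/mol, is at least twice the gap's, 0.3 kcal/mol; none of these numbers says how accurate either level is.

For this pair the gap's move is 0.0 kcal/mol: within the 0.8 kcal/mol of eight in ten; and the order stands: the lower barrier is the difluoromethyl member's at B3LYP-D3(BJ)/def2-SVP and at ωB97M-V/def2-TZVP.

How often such an estimate holds was counted on some computed cases of the class; for further cases it may hold less often.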